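Notes to self on `C[C:3]1=[C:8](C2OCCO2)[CH2:6][S:7](=O)(=O)[CH2:9]1`, starting from the drawing. The ring is five-membered: S7, the two methylene carbons C6 and C9, and the alkene carbons C3 and C8. S7 carries two oxygens. C3 bears a methyl group, C8 bears a dioxolane acetal ring. The carbons attached to sulfur, C6 and C9, carry only hydrogens. In the step, C6-S7 breaks and C9-S7 breaks, C6-C8 rises to a double bond, C3-C9 rises to a double bond, and C8-C3 drops to a single bond. Out come the diene `C=C(C)C(=C)C1OCCO1` and `O=S=O`.

The forecaster reasoned that the methyl and acetal groups should matter little electronically, since neither sits on a carbon that loses sulfur. It reasoned that they would stabilise the developing diene and bring the barrier slightly under that of the unsubstituted ring. For the reaction energy, the forecaster argued that the two lost bonds to sulfur would be offset by two new pi bonds, diene conjugation and the strong bonding in the free triatomic, so it expected a mildly exothermic fragmentation.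

Convention before any number: energies are given in electronic energy at ωB97M-V/def2-TZVP//B3LYP-D3(BJ)/def2-SVP in the gas phase, unless something else is named, and a barrier is counted from the reactant at its lowest located minimum. For this saddle point the calculation finds a barrier in electronic energy above the reactant at its lowest located minimum at ωB97M-V/def2-TZVP//B3LYP-D3(BJ)/def2-SVP in the gas phase that comes to 35.4 kcal/mol. On the height, the blind forecast of 32.0 kcal/mol for the barrier in electronic energy above the reactant at its lowest located minimum at ωB97M-V/def2-TZVP//B3LYP-D3(BJ)/def2-SVP in the gas phase came out 3.4 kcal/mol too low. The energy balance of the two sides comes next. The blind forecast of -8.0 kcal/mol for the reaction energy in electronic energy between the separate, relaxed molecules of the two sides at ωB97M-V/def2-TZVP//B3LYP-D3(BJ)/def2-SVP in the gas phase came out 28.2 kcal/mol too low.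

Now the kinds of energy, one after another. With the vibrational ground level included, going from electronic energy to electronic energy with zero-point energy at B3LYP-D3(BJ)/def2-SVP in the gas phase lowers the barrier, counted from the reactant at its lowest located minimum, by 1.7 kcal/mol. Next, going from electronic energy to enthalpy at B3LYP-D3(BJ)/def2-SVP in the gas phase lowers the barrier, counted from the reactant at its lowest located minimum, by 1.6 kcal/mol. The harmonic treatment yields a barrier in free energy (harmonic, 1 atm) above the reactant at its lowest located minimum at ωB97M-V/def2-TZVP//B3LYP-D3(BJ)/def2-SVP in the gas phase that comes to 33.9 kcal/mol. The alternative handling of the soft vibrations leaves a barrier in free energy (low modes after Grimme, 1 atm) above the reactant at its lowest located minimum at ωB97M-V/def2-TZVP//B3LYP-D3(BJ)/def2-SVP in the gas phase that comes to 33.6 kcal/mol. Reminder: the standard state for a dissolved species refers each free energy to a concentration of one mole per litre in place of one atmosphere of gas pressure. With that reference, I have a barrier in free energy (low modes after Grimme, 1 M) above the reactant at its lowest located minimum at ωB97M-V/def2-TZVP//B3LYP-D3(BJ)/def2-SVP in the gas phase that comes to 33.6 kcal/mol.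

Last, the starting point of the count. Taken from the other zero available, the same saddle point has a barrier in electronic energy above the minimum at the reactant end of the path at ωB97M-V/def2-TZVP//B3LYP-D3(BJ)/def2-SVP in the gas phase that comes to 33.8 kcal/mol.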